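Start from what is drawn, `[H]/N=[C:1](/C)[N@H+:3](O)[O-:9]>>[H]/N=[C:1](/C)[O:9][NH:3]O`: C1 bears a methyl group and a double bond to an imine nitrogen with its hydrogen, and its third neighbour is N3, which bears a hydrogen, a hydroxyl group and O9. The class of this step gathers steps that start from one molecule, drawn from a public data set and recomputed alike, in each of which, as here, a carbon-oxygen bond forms and a carbon-nitrogen bond breaks. Membership goes by the changing bonds and by which of them share an atom, not by what else the molecule bears; the largest member has 10 non-hydrogen atoms. The reactant is one small molecule with six non-hydrogen atoms. N3 carries a formal positive charge. O9 has a single bond, to N3, and a formal negative charge. That places an oxygen with a negative charge two bonds away from C1, the carbon of the imine group, with the positively charged nitrogen between them. The changes are confined to these three atoms: C1-O9 forms and N3-C1 breaks. At the saddle point C1, N3 and O9 make up a ring of three atoms. The product, `[H]/N=[C:1](/C)[O:9][NH:3]O`, is an isomer of the reactant with O9 as a new bridge: it has single bonds to C1 and to N3. C1 now bears oxygen where it bore nitrogen, and the formal charges on N3 and O9 are gone. Counted from the minimum at the reactant end of the path: electronic energies, gas phase, geometries from B3LYP-D3(BJ)/def2-SVP throughout. From B3LYP-D3(BJ)/def2-SVP to ωB97M-V/def2-TZVP this step's barrier goes from 30.1 kcal/mol to 27.9 kcal/mol: by -2.2 kcal/mol. Eight of ten of the 145 steps of its class computed alike show a move between -2.4 kcal/mol and +2.8 kcal/mol, with a median of +0.6 kcal/mol: this step lies inside that span. The class moves by +0.6 kcal/mol in the median, by less than its allowance; on a single step the median may help or not; for a next step of this class computed alike, add the class's median to its barrier at B3LYP-D3(BJ)/def2-SVP and allow 3.0 kcal/mol either way for the barrier at ωB97M-V/def2-TZVP: eight of ten or more of the counted steps lay inside. This step's own barriers, 30.1 kcal/mol at B3LYP-D3(BJ)/def2-SVP and 27.9 kcal/mol at ωB97M-V/def2-TZVP, differ by 2.2 kcal/mol; the sum with the median, 30.7 kcal/mol, is 2.8 kcal/mol off, within the allowance; on this step the median added makes the miss larger, not smaller. This step is one of the 145 steps counted.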